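On seeing the structures, the forecaster thought of a nitrogen that walks across a three-carbon unit. The drawing is `C[N:3](N)[CH2:8][C:5](N)=[C:7]=[NH:4]>>[H]/[N:4]=[C:7](/[C:5](N)=[CH2:8])[N:3](C)N`. In the reactant `C[N:3](N)[CH2:8][C:5](N)=[C:7]=[NH:4]` the methylated nitrogen N3 is joined to the methylene carbon C8. In the product `[H]/[N:4]=[C:7](/[C:5](=[CH2:8])N)[N:3](C)N` it is joined to C7, the carbon that carries the imine nitrogen N4. The bond N3-C8 breaks and the bond N3-C7 forms. In between lies C5, which bears an amino group. N3, C8, C5 and C7 are the four labelled atoms that make up the ring at the transition state, and N4 stands outside it.

What did the forecaster make of this? The forecaster reasoned that C7 should be open to attack by the lone pair on N3. It thought the neighbouring amino group on N3 would make that pair more available. The forecaster argued that the amino group on C5 should help C8 to bear the charge left as N3 departs. Against this, the forecaster judged that a small cyclic array would be costly, and that a bond to saturated carbon should not be easily parted. For the geometry, the forecaster pictured both partial bonds as kept fairly short by the ring, and it expected the new bond to be the longer of the two. The forecaster thought the release of energy should pull the saddle point toward the reactant, but it reasoned that the similar distances would leave it central.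

What has to be known before anything else? The geometry of the saddle point, bond by bond. The optimised structure has N3-C7 measuring 1.54 Å at the transition state, and at the far end of the path stands N3-C7 measuring 1.39 Å at the product end of the path. On this new bond, the blind forecast of 2.05 Å for N3-C7 at the transition state was 0.51 Å too long. And the bond that is given up? The path starts with N3-C8 measuring 1.45 Å at the reactant end of the path, and the saddle point shows N3-C8 measuring 1.81 Å at the transition state. The forecast of 1.95 Å for N3-C8 was 0.14 Å too long, which counts as a hit. But the guess that the new bond would be the longer of the two did not hold: it is the shorter.

Lengths alone do not tell how far a bond has changed, and a convention is needed for that: bond orders are Wiberg bond orders in the IAO basis and charges are IAO charges, at B3LYP-D3(BJ)/def2-SVP. In these terms, N3-C7 stands at 73% of its change in bond order at the transition state, while N3-C8 stands at 40% of its change in bond order. The unsaturated frame also takes part, with C7-C5 with a bond order of 1.31 and C5-C8 with a bond order of 1.22. Where on the path, then, does the saddle point lie? The calculation finds that on average the two forming and breaking bonds stand at 57% of their change in bond order. As to its position, the blind forecast that the transition state would be central holds: the saddle point is central.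

What remains is the height of the climb, and a height needs a zero and a method. For everything that comes now, barriers are counted from the minimum at the reactant end of the path; unless something else is named they are given in electronic energy, in the gas phase, at ωB97M-V/def2-TZVP//B3LYP-D3(BJ)/def2-SVP. How much hangs on the method? The geometry level itself yields a barrier of 41.2 kcal/mol in electronic energy above the minimum at the reactant end of the path at B3LYP-D3(BJ)/def2-SVP in the gas phase. A second functional returns a barrier of 44.4 kcal/mol in electronic energy above the minimum at the reactant end of the path at M06-2X/def2-TZVP//B3LYP-D3(BJ)/def2-SVP in the gas phase. Between the two ends of the path lies a reaction energy of -26.3 kcal/mol in electronic energy between the minima at the two ends of the path at ωB97M-V/def2-TZVP//B3LYP-D3(BJ)/def2-SVP in the gas phase. The reference value is a barrier of 43.7 kcal/mol in electronic energy above the minimum at the reactant end of the path at ωB97M-V/def2-TZVP//B3LYP-D3(BJ)/def2-SVP in the gas phase. Set against that number, the blind forecast of 35.0 kcal/mol for the barrier in electronic energy above the minimum at the reactant end of the path at ωB97M-V/def2-TZVP//B3LYP-D3(BJ)/def2-SVP in the gas phase was 8.7 kcal/mol too low.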